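I begin with what the forecaster could see. It could see the structures, the bonds that change, the level and the medium. It could see no number of the calculation. I start from the same place.

Here is the step: `[CH:1]#[N+:8][S-:4].COC(=O)O[CH:5]=[C:6](C)C>>COC(=O)O[C@H:5]1[S:4][N:8]=[CH:1][C:6]1(C)C`.

The step drawn here, read from left to right, is a 1,3-dipolar cycloaddition of a nitrile sulfide to an alkene.

Partner A is `[CH:1]#[N+:8][S-:4]`, which bears C1, S4 and N8, and partner B is `COC(=O)O[CH:5]=[C:6](C)C`, which bears C5 and C6.

I read the drawing. Partner A is a chain of three atoms, with C1 at one end, N8 in the middle and S4 at the other end. N8 bears the formal plus and S4 the formal minus. Partner B has a double bond between C5 and C6. C5 carries the oxygen of the carbonate group. C6 carries two methyl groups. Two bonds form: C1-C6 and S4-C5. C1-N8 drops to a double bond. C6-C5 drops to a single bond. The product holds a five-membered ring.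

Now the forecaster's reasoning. The forecaster reasoned that the oxygen on C5 would donate into the double bond and make C6 the nucleophilic carbon. The forecaster reasoned that C1 would be the electrophilic end of partner A, and that sulfur would pair with C5. The forecaster concluded that the large sulfur would keep S4-C5 considerably longer than C1-C6 at the transition state. The forecaster guessed one definite length for each bond. The forecaster judged that the dipole would be reactive and the ring closure strongly exothermic. The transition state should therefore lie early, with the forming bonds still some way from their product lengths. The forecaster reasoned that organizing two partners would carry an entropic penalty. The forecaster guessed one figure for the free-energy barrier above the complex.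

I turn to the calculation. The optimised saddle point has a single imaginary frequency of 359i cm-1. That mode is shared out: C1-C6 makes up 87% of the stretching of the two forming bonds in the imaginary mode, and S4-C5 makes up 13% of the stretching of the two forming bonds in the imaginary mode.

I take the carbon side now. The saddle point has a C1-C6 distance of 2.19 Å at the transition state. The forecast of 2.20 Å for C1-C6 was 0.01 Å too long, which counts as a hit.

Next comes the sulfur side. The same structure has an S4-C5 distance of 2.89 Å. The forecast of 2.55 Å for S4-C5 was 0.34 Å too short.

The other end of the path has a C1-C6 distance of 1.52 Å at the product end of the path and an S4-C5 distance of 1.84 Å.

How far along are the bonds? By bond order is meant the Wiberg bond order in the IAO basis, by charge the IAO charge, at B3LYP-D3(BJ)/def2-SVP. The new bonds stand at C1-C6 with a bond order of 0.30 at the transition state and S4-C5 with a bond order of 0.22. The old multiple bonds stand at C1-N8 with a bond order of 2.23 and C6-C5 with a bond order of 1.53. C1-C6 has covered 31% of the way to its product bond order, and S4-C5 has covered 23% of the way to its product bond order. The two forming bonds have made 27% of their change in bond order on average. The blind forecast that the transition state would be early holds: the transition state is early. Along the path the bonds change in one stage.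

Which way does charge move? At the saddle point, partner A has taken up 0.07 e of charge at the transition state, and partner B has given up 0.07 e of charge at the transition state.

Now the energies. Energies are given in free energy (harmonic, 1 M) at ωB97X-D/def2-TZVP//B3LYP-D3(BJ)/def2-SVP in the gas phase, unless something else is named, and a barrier is counted from the complex of the two partners.

What does reaching the saddle point cost? The 14.7 kcal/mol of electronic energy to distort partner A, the 7.2 kcal/mol of electronic energy to distort partner B and the electronic interaction energy of -15.7 kcal/mol between them add up to the barrier of 6.2 kcal/mol in electronic energy above the separated molecules at B3LYP-D3(BJ)/def2-SVP in the gas phase.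

I go to the end of the path. The step comes to a -36.1 kcal/mol reaction energy in free energy (harmonic, 1 M) between the minima at the two ends of the path at ωB97X-D/def2-TZVP//B3LYP-D3(BJ)/def2-SVP in the gas phase.

One question remains: the height above the complex. The calculation gives a barrier of 20.8 kcal/mol in free energy (harmonic, 1 M) above the complex of the two partners at ωB97X-D/def2-TZVP//B3LYP-D3(BJ)/def2-SVP in the gas phase. The blind forecast of 20.0 kcal/mol for the barrier in free energy (harmonic, 1 M) above the complex of the two partners at ωB97X-D/def2-TZVP//B3LYP-D3(BJ)/def2-SVP in the gas phase was 0.8 kcal/mol too low, which counts as a hit.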